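What sits around the reacting atoms? The reaction as drawn is `c1cc(cc2ccc3n4c5c(C(C)(C4=C)C)c([c:1]c(OC[CH:5]=[CH2:4])c5c(c3c12)=O)O)Br>>[c:1]12c(O)c3C(C(n4c5ccc6cc(Br)ccc6c5c(c(c43)c2OC[CH:5][CH2:4]1)=O)=C)(C)C`. C1 is a ring carbon that carries the unpaired electron, and it stands between two substituted ring carbons: one bears the hydroxyl group, the other the oxygen of the allyl ether. From that oxygen the chain runs through a methylene group to C5, which is double-bonded to the terminal carbon C4. In the product, C4 is a methylene group bonded to C1, and the unpaired electron sits on C5. Which bonds have to change? C4-C1 forms, and C4-C5 becomes a single bond. The drawing shows an attack of an aryl radical on an allyl group that makes a six-membered ring.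

What could be said from the structures alone? The forecaster reasoned that the aryl radical would be very reactive and unstabilised. It expected a weak pi bond to give way to a strong sigma bond. The forecaster reasoned that the short tether would make the approach to C4 harder, and that the closure would remain easy. The forecaster judged that the transition state would be early, and it expected the forming bond to remain long.

None of that is a measurement, so how long is the forming bond? The computed saddle point has a C4-C1 separation of 2.32 Å at the saddle, beside C4-C1 of length 1.51 Å at the end of the path. The blind forecast of 2.30 Å for C4-C1 in the transition structure ended up 0.02 Å too short. And what of the double bond under attack? The computation gives C4-C5 of length 1.32 Å at the start of the path, C4-C5 measuring 1.35 Å at the saddle and C4-C5 measuring 1.48 Å at the product end of the path.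

How high does the barrier lie, then? A neural network potential named OrbMol v2 produced both geometries and energies. Counting starts at the starting minimum, in gas-phase electronic energy. For this closure the calculation yields a barrier of 6.6 kcal/mol. On that height, the blind guess of 7.0 kcal/mol for the barrier lay 0.4 kcal/mol too high. Where does the step finish in energy? The computed answer is a -39.2 kcal/mol reaction energy from one end of the path to the other. The path was followed from a single starting conformer. The potential imitates ωB97M-V with def2-TZVPD.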